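The reactant of the first reaction, `[H]/N=[CH:9]\[O:6][CH:5]=O`, carries an imine carbon C9 that bears H9 and is bonded through O6 to the carbonyl carbon C5. In labelled form the reaction is `[H]/N=[CH:9]\[O:6][CH:5]=O>>O=[CH2:5].N=[C:9]=[O:6]`. Set against the products, three bonds differ as drawn: C5-H9 forms, C9-H9 breaks and C5-O6 breaks. The four reacting atoms H9, C9, O6 and C5 make up a ring of four atoms at the transition state, and the products are `C=O` and `N=C=O`. In the second reaction, `[H]/N=[CH:9]\[O:6][C:5](=O)O>>O=[CH:5]O.N=[C:9]=[O:6]`, the hydrogen on C5 is replaced by a hydroxy group, and nothing else is changed. The varied group thus sits directly on a reacting atom, the one carbon that gains a bond to H9 and gives up its bond to O6.

From the structures alone, the forecaster reasoned that H9 would arrive at C5 with hydride-like character. It reasoned that a formyl carbon bearing only hydrogen should be a strong electrophile and should accept H9 readily. The forecaster argued that a lone pair of the hydroxy group would donate into the carbonyl group, so that C5 should become a weaker acceptor. The forecaster thought that the hydroxy group would stabilise reactant and departing fragment alike, and it judged that these two effects should cancel for the greater part. The hydrogen member was therefore expected to have the lower barrier, by a clear margin.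

For what comes next, energies are given in electronic energy at B3LYP-D3/TZVP in the gas phase, unless something else is named, and a barrier is counted from the reactant as the data set optimised it on its own. The energies are the RGD1 data set's own, at B3LYP-D3/TZVP; the set assigned each saddle point to its reaction with a trained classifier and reports no path followed from any of them at a DFT level; bond orders and charges are ours, at B3LYP-D3(BJ)/def2-SVP on the data set's geometries. On the two barriers, the barrier in electronic energy at B3LYP-D3/TZVP in the gas phase (above the reactant as the data set optimised it on its own) of the hydroxy member lies 11.6 kcal/mol above that of the hydrogen member. On which member lies below the other: the blind forecast that the hydrogen member would have the lower barrier holds: the barrier in electronic energy at B3LYP-D3/TZVP in the gas phase (above the reactant as the data set optimised it on its own) for the hydroxy member, 74.6 kcal/mol, is higher than that for the hydrogen member, 63.0 kcal/mol. On the size of the gap: the blind forecast of 3.0 kcal/mol for the gap by which the hydrogen member would lie below the other, both barriers taken in electronic energy at B3LYP-D3/TZVP in the gas phase (above the reactant as the data set optimised it on its own), came out 8.6 kcal/mol too small.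

Next come the two transition states, bond by bond; the bond orders are of Wiberg's kind, in the IAO basis, at B3LYP-D3(BJ)/def2-SVP on the data set's geometries. The varied group stands on C5. The bond to ask about at the start is C5-O6. The calculation gives that C5-O6 at the transition state of the hydroxy member, 1.82 Å, is shorter than that bond at the transition state of the hydrogen member, 1.92 Å. In shares of the change, C5-O6 has made 66% of its change in bond order at the transition state of the hydrogen member, and C5-O6 has made 61% of its change in bond order at the transition state of the hydroxy member. The other bond at C5 is the new one to H9, for which the calculation finds that C5-H9 at the transition state of the hydroxy member, 1.40 Å, is shorter than that bond at the transition state of the hydrogen member, 1.45 Å. Within each member the two bonds of H9 can be set side by side: C9-H9 at the transition state of the hydrogen member, 1.31 Å, is shorter than C5-H9, 1.45 Å, and C9-H9 at the transition state of the hydroxy member, 1.34 Å, is shorter than C5-H9, 1.40 Å. Among the bonds of the hydrogen member, at the transition state of the hydrogen member, C5-H9 is less advanced than C5-O6, and C5-O6 is further along than C9-H9 at the transition state of the hydrogen member. For the other member, at the transition state of the hydroxy member, C5-H9 is less advanced than C5-O6. Across the pair, the two members are about the same in the share of its change in bond order that C5-H9 has made and the share of its change in bond order that C9-H9 has made, all at the transition state. On the position of the saddle point, the transition state is central in both members. For the energy between the two sides, the calculation gives that the reaction energy in electronic energy at B3LYP-D3/TZVP in the gas phase (between the molecules of the two sides, each as the data set optimised it on its own) for the hydroxy member, -0.1 kcal/mol, is lower than that for the hydrogen member, 6.5 kcal/mol. And the C5-O6 distance at the transition state, set beside the barrier?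

In this pair the lower barrier in electronic energy at B3LYP-D3/TZVP in the gas phase goes with the longer C5-O6 distance at the transition state.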